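`c1ccc([N-:5][N+:7]#[CH:4])cc1.C[C:1]#[C:6]C=O`

Let us start with the bonds you have to make: C4-C1 and N5-C6 are the two that form, and none has to break outright, as you can read from the reaction `c1ccc([N-:5][N+:7]#[CH:4])cc1.C[C:1]#[C:6]C=O>>C[c:1]1[cH:4][n:7][n:5](-c2ccccc2)[c:6]1C=O`. As drawn, from left to right, this step is a 1,3-dipolar cycloaddition of a nitrile imine to an alkyne.

Take the left-hand molecule, `c1ccc([N-:5][N+:7]#[CH:4])cc1`, atom by atom. C4 carries one hydrogen and a triple bond to N7, N7 is joined to N5, and N5 carries the phenyl ring. As drawn, N7 bears the positive formal charge and N5 the negative one. Now the other molecule, `C[C:1]#[C:6]C=O`. C1 carries the methyl group, C6 carries the aldehyde group, and a triple bond joins C1 to C6. So you have two pairs of ends to join: C4 with C1, and N5 with C6.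

Walk round the product, `C[c:1]1[cH:4][n:7][n:5](-c2ccccc2)[c:6]1C=O`, and you meet C1, C4, N7, N5 and C6 in turn, and then C1 again. That walk encloses a five-membered ring. On that ring the methyl group stands on C1, the aldehyde group on C6, and the phenyl ring on N5. C4-N7 and C1-C6, each a triple bond on the left, are ring bonds on the right.

For the energies you are about to meet, take this convention: here the level is B3LYP-D3(BJ)/def2-SVP in the gas phase, energies are told in electronic energy and a barrier is measured from the complex of the two partners, save where something else is named. And for the bonds, bond orders are Wiberg bond orders in the IAO basis.

How high is the climb, then? The climb comes out as a barrier of 7.4 kcal/mol at B3LYP-D3(BJ)/def2-SVP in the gas phase, in electronic energy, above the complex of the two partners. Beside it you can set a barrier of 10.2 kcal/mol at ωB97M-V/def2-TZVP//B3LYP-D3(BJ)/def2-SVP in the gas phase, in electronic energy, above the complex of the two partners.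

Where on the path does the transition state lie? The transition state lies at 12% of the stretch of the path in which the bonds change. And is that transition state early or late? Early or late is judged here by the bond orders: on average the two forming bonds have come 13% of their way at the transition state (early under 40%, late over 60%), which makes it early; the place on the way, in per cent of the stretch, is a second measure.

Now put your finger on C4 and C1, and on N5 and C6. Once 50% of the stretch of the path in which the bonds change lies behind, the electronic energy at B3LYP-D3(BJ)/def2-SVP in the gas phase has come to 18.4 kcal/mol below the complex of the two partners; C4-C1 measures 1.50 Å (bond order 0.99), N5-C6 measures 2.38 Å (0.38).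

Do these two bonds change together or one after the other? Along the path C4-C1 changes before N5-C6. Where does each of them reach the middle of its change? C4-C1 has made half of its change by 29% of the stretch of the path in which the bonds change, and N5-C6 has made half of its change by 66% of that stretch. The path runs in two stages through a single transition state, with no minimum between them.

Keep your finger on the same four atoms, C4 and C1, N5 and C6, for one more look. Once 98% of the stretch of the path in which the bonds change lies behind, the electronic energy at B3LYP-D3(BJ)/def2-SVP in the gas phase has come to 74.5 kcal/mol below the complex of the two partners; C4-C1 measures 1.43 Å (bond order 1.26), N5-C6 measures 1.42 Å (1.15).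

From the point at 98% of that stretch the energy has 25.9 kcal/mol yet to fall to the minimum at the product end of the path. The calculation gives the step a -100.4 kcal/mol reaction energy at B3LYP-D3(BJ)/def2-SVP in the gas phase, in electronic energy, between the minima at the two ends of the path.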